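`C=[CH:9][C@@H:1](O)/[C:5](N)=[N:4]/C`

Two bonds carry this step: C9-N4 forms and C1-C9 breaks. In the reactant `C=[CH:9][C@@H:1](O)/[C:5](N)=[N:4]/C`, the vinyl carbon C9 is attached to C1, the carbon that bears the hydroxyl group. C1 is attached to C5, and C5 bears an amino group and is doubly bonded to N4, which holds a methyl group. In the product `C=[CH:9][N:4](C)/[C:5](N)=[CH:1]/O`, the vinyl group stands on N4. The vinyl group thus moves from C1 across C5 to N4. As drawn, C1-C5 rises to a double bond, and C5-N4 drops to a single bond. The whole change reads `C=[CH:9][C@@H:1](O)/[C:5](N)=[N:4]/C>>C=[CH:9][N:4](C)/[C:5](N)=[CH:1]/O`. At the saddle point the reacting atoms C9, C1, C5 and N4 form a ring of four atoms.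

The saddle point and the minima on both sides of it were optimised at B3LYP-D3(BJ)/def2-SVP in the gas phase. Every other level named below is a single point on those geometries. Two questions are open. How high is the barrier of this vinyl shift at the level of the geometry? How far does the number differ when the energy is evaluated at another level?

A convention comes before any energy: energies are given in electronic energy at B3LYP-D3(BJ)/def2-SVP in the gas phase, unless something else is named, and a barrier is counted from the minimum at the reactant end of the path. For the vinyl shift the calculation finds a 64.3 kcal/mol barrier in electronic energy above the minimum at the reactant end of the path at B3LYP-D3(BJ)/def2-SVP in the gas phase. The two ends of the path are separated by a 6.7 kcal/mol reaction energy in electronic energy between the minima at the two ends of the path at B3LYP-D3(BJ)/def2-SVP in the gas phase.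

The next level in turn yields a 67.2 kcal/mol barrier in electronic energy above the minimum at the reactant end of the path at M06-2X/def2-TZVP//B3LYP-D3(BJ)/def2-SVP in the gas phase. Set against the level of the geometry, going from B3LYP-D3(BJ)/def2-SVP to M06-2X/def2-TZVP//B3LYP-D3(BJ)/def2-SVP, in electronic energy in the gas phase, raises the barrier, counted from the minimum at the reactant end of the path, by 2.9 kcal/mol. The same single points give an 8.6 kcal/mol reaction energy in electronic energy between the minima at the two ends of the path at M06-2X/def2-TZVP//B3LYP-D3(BJ)/def2-SVP in the gas phase.

What does the remaining level give? The computed result is a 66.9 kcal/mol barrier in electronic energy above the minimum at the reactant end of the path at ωB97M-V/def2-TZVP//B3LYP-D3(BJ)/def2-SVP in the gas phase. Between the two minima it has a 10.5 kcal/mol reaction energy in electronic energy between the minima at the two ends of the path at ωB97M-V/def2-TZVP//B3LYP-D3(BJ)/def2-SVP in the gas phase. As for the shift of the barrier, going from B3LYP-D3(BJ)/def2-SVP to ωB97M-V/def2-TZVP//B3LYP-D3(BJ)/def2-SVP, in electronic energy in the gas phase, raises the barrier, counted from the minimum at the reactant end of the path, by 2.6 kcal/mol.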